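`[CH2:5]=[N+:4]=[N-:3].C[C:7]([N+](=O)[O-])=[CH2:6]>>C[C@@:7]1([N+](=O)[O-])[N:3]=[N:4][CH2:5][CH2:6]1`

`[CH2:5]=[N+:4]=[N-:3].CCO[C:7](C)=[CH2:6]>>CCO[C@:7]1(C)[N:3]=[N:4][CH2:5][CH2:6]1`

The two reactions drawn here belong to one class: read from left to right, each is a 1,3-dipolar cycloaddition of a diazo compound to an alkene.

Both the nitro member and the ethoxy member use the same diazo partner, diazomethane, with C5 as its carbon, N4 as its central nitrogen and N3 as its end nitrogen. Both alkenes also share a plain methylene end, C6, double-bonded to C7, and C7 carries a methyl group in each. Two bonds form in each reaction: C5-C6 and N3-C7. C5-N4 drops to a single bond, and C6-C7 drops to a single bond; no pair of atoms comes apart. The one group that differs sits directly on C7, an atom that gains a new bond: a nitro group in the nitro member, and an ethoxy group, attached through its oxygen, in the ethoxy member. Each product is a five-membered ring of C7, N3, N4, C5 and C6, with a double bond between N3 and N4. C7 is a ring carbon holding the methyl group and the varied group.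

The two barriers have one kind of zero: the separated molecules; the geometries come from the gas phase for both media; which barrier is the lower is said only for gaps over 1.0 kcal/mol; the numbers compared are electronic energies at B3LYP-D3(BJ)/def2-SVP.

In the gas phase one finds a barrier of 5.6 kcal/mol for the nitro member and of 18.8 kcal/mol for the ethoxy member; the gap is 13.2 kcal/mol, and the lower barrier is the nitro member's.

The nitro member's barrier stands at 4.7 kcal/mol and the ethoxy member's at 19.3 kcal/mol in a conductor-like polarizable continuum model of toluene: the two lie 14.6 kcal/mol apart, and the nitro member has the lower barrier.

The change from the gas phase to the conductor-like model of toluene moves the nitro member's barrier by -0.9 kcal/mol and the ethoxy member's by +0.5 kcal/mol: the gap (the ethoxy member's barrier less the nitro member's) goes from +13.2 kcal/mol to +14.6 kcal/mol and so moves by 1.4 kcal/mol.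

For the 121 pairs counted in this class, which 138 reactions make up, the same change of medium moves a barrier by 0.5 kcal/mol in the median and a pair's gap by 0.3 kcal/mol, sizes without sign; eight of ten gaps move by 0.6 kcal/mol or less; among the 101 pairs with a called gap in the gas phase the order is the same in the conductor-like model of toluene for 100, the other way round for none and too close to call for 1; this pair is one of those counted.

As for a further pair of this class, the gap in the gas phase stands for the gap in the conductor-like model of toluene, give or take 0.6 kcal/mol in eight cases of ten; a barrier by itself moves by 0.5 kcal/mol in the median, more than a gap (0.3 kcal/mol) but less than twice as far; how true the continuum model is lies outside these numbers.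

This pair's gap moves by 1.4 kcal/mol, beyond the 0.6 kcal/mol that eight of ten keep; the nitro member has the lower barrier in the gas phase and in the conductor-like model of toluene alike: the order holds.

How often such an estimate holds was counted on some computed cases of the class; for further cases it may hold less often.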